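In the reaction `COC(=O)[N-:9][N+:7](C)=[CH2:4].COB(OC)[C:3]#[CH:6]>>COB(OC)[C:3]1=[CH:6][N:9](C(=O)OC)[N:7](C)[CH2:4]1`, two bonds have to be made, C4-C3 and N9-C6, and none of the drawn bonds has to be broken completely. The step drawn here, read from left to right, is a 1,3-dipolar cycloaddition of an azomethine imine to an alkyne. The molecule `[CH2:4]=[N+:7](C)[N-:9]C(=O)OC` is a chain of three reacting atoms, C4, N7 and N9. C4 is a methylene carbon, joined by a double bond to N7. N7 carries a methyl group and the formal positive charge. N9, joined to N7 by a single bond, carries the formal negative charge and a methoxycarbonyl group. The partner `[CH:6]#[C:3]B(OC)OC` is an alkyne with two different ends: C6 bears a hydrogen, and C3 bears a boron atom that has two methoxy groups on it. The new bond C4-C3 ties the methylene carbon to the boron-bearing alkyne carbon, and the new bond N9-C6 ties the nitrogen with the methoxycarbonyl group to the alkyne carbon that bears hydrogen. C4-N7 drops to a single bond, and C3-C6 drops from a triple to a double bond. The product `COB(OC)[C:3]1=[CH:6][N:9](C(=O)OC)[N:7](C)[CH2:4]1` is a neutral five-membered ring of C3, C6, N9, N7 and C4. Every barrier here is an electronic energy at B3LYP-D3(BJ)/def2-SVP; as its zero a barrier has the separated molecules; nothing was optimised in a solvent model: the gas-phase geometries are kept, and the energy in such a model is computed on them as they are. For this step a barrier of 5.6 kcal/mol in a conductor-like polarizable continuum model of acetonitrile stands beside one of 4.0 kcal/mol in the SMD (solvation model based on density) continuum model of acetonitrile: a change of -1.6 kcal/mol. Looking at all 207 counted steps of this class, the median of the shifts is -0.7 kcal/mol, and -1.3 kcal/mol to -0.3 kcal/mol is the span of eight in ten; this step, itself counted, lies below that span. When a further step of the class is taken up, to get the barrier in the SMD model of acetonitrile, take 0.7 kcal/mol off the one in the conductor-like model of acetonitrile; the margin on that is 0.6 kcal/mol (so far does the span reach from its median); the margin tells how well the one model's barrier can stand in for the other's, nothing on either model's accuracy; with 0.6 kcal/mol of margin on 0.7 kcal/mol, eight cases of ten share the sign of the shift, while its size runs from -1.3 kcal/mol to -0.3 kcal/mol. For the step at hand, 5.6 kcal/mol less 0.7 kcal/mol gives 4.9 kcal/mol; in the SMD model of acetonitrile the calculation finds 4.0 kcal/mol, a distance of 0.9 kcal/mol, outside the margin; with nothing taken off the gap would be 1.6 kcal/mol.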